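What happens at the reacting atoms when this sulfenic acid meets this alkyne, and what barrier does the step carry?

Start with the drawing, `N#Cc1cccc([C:7]#[CH:3])c1.C[S:2][OH:5]>>C[S@:2]([C:7](c1cccc(C#N)c1)=[CH2:3])=[O:5]`. In the alkyne, C7 carries the aromatic ring and C3 is the terminal carbon with its one hydrogen; on that ring a cyano group stands meta to the alkyne. In the other molecule, S2 carries a methyl group and O5, and O5 carries H5. As drawn, from left to right, this step is a syn addition of a sulfenic acid to an alkyne over five centres, giving the vinyl sulfoxide. H5 passes from O5 to C3: O5-H5 breaks and C3-H5 forms. In the same step C7-S2 forms, joining the sulfur to the ring-bearing carbon of the alkyne. C3-C7, a triple bond in the alkyne, is drawn as a double bond in the product. C3 ends as a terminal methylene carbon bearing two hydrogens, with S2 on C7 beside the ring. At S2 the product is drawn as a sulfoxide with a defined configuration, O5 doubly bonded to the sulfur and free of hydrogen.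

The barriers told here are electronic energies, all at B3LYP-D3(BJ)/def2-SVP; the zero of every barrier is the separated molecules; a solvent model enters by single points alone, on the geometries optimised in the gas phase. This step has a barrier of 6.2 kcal/mol in the gas phase and one of 8.0 kcal/mol in a conductor-like polarizable continuum model of toluene, a shift of +1.8 kcal/mol with the change of medium. With 338 steps of this class counted, eight of ten shifts lie from +1.4 kcal/mol to +2.1 kcal/mol, around a median of +1.8 kcal/mol; this step is one of the counted; it lies within that span. If a further step of this class is in question, the barrier in the gas phase plus 1.8 kcal/mol serves as the estimate of the one in the conductor-like model of toluene, the margin being 0.4 kcal/mol, the farthest that the span runs from its median; that margin is on the change of medium alone. For the step at hand, 6.2 kcal/mol plus 1.8 kcal/mol gives 8.0 kcal/mol, the very value computed in the conductor-like model of toluene, to the tenth; the barrier in the gas phase, left as it is, lies 1.8 kcal/mol from the value computed in the conductor-like model of toluene.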